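Which bonds do you have to make and break in `[CH3:9][OH:6].C/[N:1]=[CH:3]/c1ccc(Cl)cc1>>[CH2:9]=[O:6].C[NH:1][CH2:3]c1ccc(Cl)cc1`? H9-C3 forms and H6-N1 forms, while H9-C9 breaks and O6-H6 breaks. The step drawn here, read from left to right, is an uncatalysed transfer of two hydrogens from an alcohol to an imine. What is the alcohol? It is methanol, `[CH3:9][OH:6]`, with C9 carrying H9 and two further hydrogens, and O6 carrying H6. And the imine? That is `C/[N:1]=[CH:3]/c1ccc(Cl)cc1`, in which N1 bears a methyl group and a double bond to C3, while C3 bears one hydrogen and a benzene ring with chlorine at the position para to C3. The C9-O6 bond rises to a double bond, which gives formaldehyde, `[CH2:9]=[O:6]`. The C3-N1 bond drops to a single bond, which gives the amine `C[NH:1][CH2:3]c1ccc(Cl)cc1`, where N1 now holds the former H6 and its methyl group, and C3 has become a methylene carbon between N1 and the ring. The level is B3LYP-D3(BJ)/def2-SVP throughout, and the kind of energy is electronic; a solvent model enters by single points alone, on the geometries optimised in the gas phase; each barrier stands above the separated molecules. This step's barrier stands at 21.3 kcal/mol in the gas phase and at 21.8 kcal/mol in a conductor-like polarizable continuum model of toluene, a shift of +0.5 kcal/mol with the change of medium. Among the steps counted for the class, 167 in all, the median of the shifts is +0.8 kcal/mol, and +0.4 kcal/mol to +1.1 kcal/mol is the span of eight in ten; this step, itself counted, lies within that span. Where a further step of this class comes in, to get the barrier in the conductor-like model of toluene, add 0.8 kcal/mol to the one in the gas phase; the margin that goes with the estimate is 0.4 kcal/mol (so far does the span reach from its median); that margin is on the change of medium alone. On the present step 21.3 kcal/mol plus 0.8 kcal/mol comes out at 22.1 kcal/mol; the barrier computed in the conductor-like model of toluene is 21.8 kcal/mol; the two lie 0.3 kcal/mol apart, inside the margin; had nothing been added, 0.5 kcal/mol would lie between the two. B3LYP-D3(BJ)/def2-SVP puts this step's gas-phase barrier too low: on the same geometries ωB97M-V/def2-TZVP gives 31.6 kcal/mol.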